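The bonds to be made and broken can be read from the labels of the reaction as drawn: `CC(=O)[CH:9]=[N+:1]=[N-:6].CC[CH:2]=[S:7]>>CC[C@@H:2]1[N:6]=[N:1][C@H:9](C(C)=O)[S:7]1`. As drawn, from left to right, this step is a 1,3-dipolar cycloaddition of a diazo compound to a thiocarbonyl group. On the left stands `CC(=O)[CH:9]=[N+:1]=[N-:6]`, a three-atom chain running from C9 through N1 to N6, with a formal plus charge on N1 and a formal minus charge on N6. C9 carries an acetyl group and one hydrogen. Its partner is `CC[CH:2]=[S:7]`, a thioaldehyde: C2 is double-bonded to S7 and carries an ethyl group and one hydrogen. On the right stands `CC[C@@H:2]1[N:6]=[N:1][C@H:9](C(C)=O)[S:7]1`, a five-membered ring made of one sulfur, two nitrogens and two carbons, with no formal charges on any atom. Two bonds are new on the product side, C9-S7 and N6-C2. No bond is gone outright. C9-N1 drops to a single bond, and S7-C2 drops to a single bond. S7 links the two ring carbons, and N1 and N6 form the ring's double bond. C9 and C2 are both stereocentres, each drawn with a defined configuration. All energies are electronic energies in the gas phase; reaction energies are differences between the separate, relaxed molecules of the two sides; both levels are run on one set of geometries, from B3LYP-D3(BJ)/def2-SVP. This step's reaction energy is -16.7 kcal/mol at B3LYP/def2-SVP and -24.8 kcal/mol at B3LYP-D3(BJ)/def2-SVP: the reaction energy shifts by -8.1 kcal/mol. Among the 71 steps counted for this class, the median shift is -8.1 kcal/mol, with eight of ten between -9.5 kcal/mol and -6.2 kcal/mol; this step is among those counted and lies inside that span. With a further step of this class in hand, take 8.1 kcal/mol off the value at B3LYP/def2-SVP, and the result estimates that step's reaction energy at B3LYP-D3(BJ)/def2-SVP, give or take 1.9 kcal/mol, as far as that span reaches from the median; the margin tells how well the one level can stand in for the other in this class, not how accurate either is. Worked on this step, -16.7 kcal/mol less 8.1 kcal/mol makes -24.8 kcal/mol: the value at B3LYP-D3(BJ)/def2-SVP, to the tenth.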